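`COC[N+:6]([B-:9](C)(C)[CH2:4][CH:5]=[CH2:2])=[CH2:7]`

The one position that varies in this case is the group on N6, and four groups are tried there: methoxymethyl, ethyl, difluoromethyl and methyl. The discussion concerns these four members and no others, and each claim below is confined to what their structures and their calculations show.

The methoxymethyl member serves as the drawn example: `COC[N+:6]([B-:9](C)(C)[CH2:4][CH:5]=[CH2:2])=[CH2:7]>>COC[N:6]([B:9](C)C)[CH2:7][CH2:2][CH:5]=[CH2:4]`. All four members share this skeleton. N6 is joined to C7 by a double bond, to B9 by a single bond and to the group that varies. B9 carries two methyl groups and the three-carbon chain C4, C5, C2, with a double bond between C5 and C2, and in the reactant it has four bonds. In every member one new bond forms, C2-C7, and one bond breaks, C4-B9. C2-C5 drops to a single bond, C5-C4 gains double-bond character, and N6-C7 drops to a single bond. The product keeps N6 joined to B9, and B9 now has three bonds. The reacting atoms C2, C5, C4, B9, N6 and C7 form a ring of six atoms at the transition state of each member.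

What differs between the members lies outside that ring, on the ring atom N6. C7, the atom that takes up the new bond, and B9, the atom that gives up C4, are both direct neighbours of N6. The varied group thus stands one bond away from each of them, and in all four members it is attached through a carbon atom. The ring size and the two atoms that change partners stay the same across the series, which leaves the drawn structures to divide the members by what that carbon carries. In the methyl member, `[CH2:2]=[CH:5][CH2:4][B-:9](C)(C)[N+:6](=[CH2:7])C`, and the ethyl member, `[CH2:2]=[CH:5][CH2:4][B-:9](C)(C)[N+:6](=[CH2:7])CC`, the group consists of carbon and hydrogen alone. In the methoxymethyl member, `[CH2:2]=[CH:5][CH2:4][B-:9](C)(C)[N+:6](=[CH2:7])COC`, the carbon on N6 carries an oxygen atom, and in the difluoromethyl member, `C=CC[B-](C)(C)[N+](=C)C(F)F`, it carries two fluorine atoms.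

Two pairs, then, and several open questions. How high is the barrier for each group? What changes from member to member along with it: the reaction energy, a distance at the transition state, the way the bonds change?

What follows is electronic energy at ωB97M-V/def2-TZVP on geometries from B3LYP-D3(BJ)/def2-SVP in the gas phase wherever nothing else is named, with each barrier counted from the minimum at the reactant end of the path. The members are compared by their boat transition states, and the chair ones are left out. One member from each pair can be set beside the other: in the calculation, the barrier in electronic energy above the minimum at the reactant end of the path at ωB97M-V/def2-TZVP//B3LYP-D3(BJ)/def2-SVP in the gas phase for the ethyl member, 13.0 kcal/mol, is higher than that for the methoxymethyl member, 11.5 kcal/mol. The two remaining members stand side by side in the same way: here the barrier in electronic energy above the minimum at the reactant end of the path at ωB97M-V/def2-TZVP//B3LYP-D3(BJ)/def2-SVP in the gas phase for the methyl member, 12.5 kcal/mol, is higher than that for the difluoromethyl member, 7.2 kcal/mol. Across the four, the computed barriers have a range of 5.8 kcal/mol between the lowest and the highest value of the barrier in electronic energy above the minimum at the reactant end of the path at ωB97M-V/def2-TZVP//B3LYP-D3(BJ)/def2-SVP in the gas phase in the series. Beside it stands a range of 4.6 kcal/mol between the lowest and the highest value of the barrier in electronic energy above the minimum at the reactant end of the path at B3LYP-D3(BJ)/def2-SVP in the gas phase in the series.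

Now the reaction energies, from one end of the path to the other. In the calculation, in rising order of the reaction energy in electronic energy between the minima at the two ends of the path at ωB97M-V/def2-TZVP//B3LYP-D3(BJ)/def2-SVP in the gas phase: the difluoromethyl member, -39.1 kcal/mol; the methoxymethyl member, -32.1 kcal/mol; the ethyl member, -28.5 kcal/mol, and the methyl member, -28.4 kcal/mol, about the same. Does the reaction energy go along with the barrier here? Among the four members, in every pair that differs in both, the lower barrier in electronic energy above the minimum at the reactant end of the path at ωB97M-V/def2-TZVP//B3LYP-D3(BJ)/def2-SVP in the gas phase goes with the lower reaction energy between the minima at the two ends of the path. The next quantity is a distance at the transition state: C4-B9, the bond that breaks. For the optimised structures, in rising order of the length of C4-B9 at the transition state: the difluoromethyl member, 1.85 Å; the methoxymethyl member, 1.95 Å, and the methyl member, 1.97 Å, about the same; the ethyl member, 2.01 Å. Does the C4-B9 distance at the transition state go along with the barrier? Among the four members, in every pair that differs in both, the lower barrier in electronic energy above the minimum at the reactant end of the path at ωB97M-V/def2-TZVP//B3LYP-D3(BJ)/def2-SVP in the gas phase goes with the shorter C4-B9 distance at the transition state.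

For what comes next, the charges are IAO charges and the bond orders are of Wiberg's kind, in the IAO basis, at B3LYP-D3(BJ)/def2-SVP. How far have the forming and breaking bonds come at the saddle point? The calculation finds that the transition state is early in all four members, and in rising order of the mean share of their change in bond order that the forming and breaking bonds have made at the transition state: the difluoromethyl member, 28%; the methoxymethyl member, 35%, and the methyl member, 36%, and the ethyl member, 38%, about the same. Which of the two bonds has come further in the methyl member? At the transition state of the methyl member, C4-B9 and C2-C7 are about equally far along.

How evenly do the bonds change in each member? The optimised saddle points carry a synchronicity of 0.98 at the transition state of the methoxymethyl member and a synchronicity of 0.91 at the transition state of the ethyl member. The remaining pair stands at a synchronicity of 0.92 at the transition state of the difluoromethyl member and a synchronicity of 0.95 at the transition state of the methyl member.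

What of C2-C7, the new bond, in the same four structures? The pair with the heavier atoms on the carbon of N6 shows a C2-C7 distance of 2.26 Å at the transition state of the methoxymethyl member and a C2-C7 distance of 2.30 Å at the transition state of the difluoromethyl member. The pair of carbon and hydrogen alone shows a C2-C7 distance of 2.27 Å at the transition state of the ethyl member and a C2-C7 distance of 2.26 Å at the transition state of the methyl member.

Where does the group on N6 show in the charges of the ring? C7 is the ring atom to look at, as the direct neighbour of N6 that takes up the new bond. The computed structures place -0.10 e on C7 at the transition state of the methoxymethyl member and -0.08 e on C7 at the transition state of the difluoromethyl member. The remaining pair carries -0.11 e on C7 at the transition state of the ethyl member and -0.11 e on C7 at the transition state of the methyl member.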